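Student: How would somebody who sees only the drawn structures size up this ethyl shift, and what does the calculation make of each guess?

Tutor: Let us begin where the forecaster began. The forecaster pictured the step as an alkyl migration inside one molecule. The starting structure is `C[C-:9]=[N+:5]=[C:3](C)[CH:6](N)[CH2:2]C`, with a formal negative charge on C9 and a formal positive charge on N5, and what comes out is `C/[C:9](=[N:5]/[C:3](C)=[CH:6]/N)[CH2:2]C`, drawn without formal charges. In the drawings C2-C9 forms and C2-C6 breaks, C3-C6 rises to a double bond while C3-N5 drops to a single bond, and the ethyl group ends up on C9.

The forecaster reasoned that C9 would act as an internal nucleophile toward the saturated carbon C2. It reasoned that the electrons left on C6 would be taken up between C3 and C6. The forecaster thought that the charged starting structure should lie high in energy against the neutral product, and it expected this to keep the old bond only partly stretched and the new contact still long. The forecaster argued that moving an alkyl group through a carbon-carbon bond should cost a good deal, since the migrating carbon would have to keep partial bonds to two partners. It expected the amino group on C6 and the methyl groups on C3 and C9 to ease that cost. As for the look of the saddle point, the forecaster judged that it would be central.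

Now to the calculation, starting with geometry. At the start the optimised structure has a C2-C6 distance of 1.54 Å at the reactant end of the path. At the saddle point the departing bond shows a C2-C6 distance of 2.11 Å at the transition state. The forecast of 2.10 Å for C2-C6 came out 0.01 Å too short, which counts as a hit. On the other side of the migrating carbon the structure has a C2-C9 distance of 2.34 Å, against a C2-C9 distance of 1.53 Å at the product end of the path. For this contact, the blind forecast of 2.30 Å for C2-C9 at the transition state came out 0.04 Å too short, which counts as a hit.

The next question is how far the bonding has changed there. One convention is needed: by bond order is meant the Wiberg bond order in the IAO basis, by charge the IAO charge, at B3LYP-D3(BJ)/def2-SVP. By that count C2-C6 has made 50% of its change in bond order at the transition state, and C2-C9 has made 34% of its change in bond order. Across the pair, the two forming and breaking bonds have made 42% of their change in bond order on average. On the position of the saddle point, the blind forecast that the transition state would be central holds: the transition state is central.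

Energy comes at the end, and it too needs a convention: barriers are counted from the minimum at the reactant end of the path; unless something else is named they are given in electronic energy, in the gas phase, at ωB97M-V/def2-TZVP//B3LYP-D3(BJ)/def2-SVP. The step ends with a reaction energy in electronic energy between the minima at the two ends of the path at ωB97M-V/def2-TZVP//B3LYP-D3(BJ)/def2-SVP in the gas phase that comes to -30.8 kcal/mol. The climb out of the starting minimum is a barrier in electronic energy above the minimum at the reactant end of the path at ωB97M-V/def2-TZVP//B3LYP-D3(BJ)/def2-SVP in the gas phase that comes to 51.8 kcal/mol. Here the blind forecast of 32.0 kcal/mol for the barrier in electronic energy above the minimum at the reactant end of the path at ωB97M-V/def2-TZVP//B3LYP-D3(BJ)/def2-SVP in the gas phase came out 19.8 kcal/mol too low.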